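Forecast versus calculation for `CC[C:4]#[N:9].N[CH:2]([OH:3])[CH3:8]>>N[CH:2]=[O:3].CC/[C:4](=[N:9]/[H])[CH3:8]`, noted down for later.

On seeing the structures, the forecaster thought of a group transfer around a ring of six reacting atoms. What can be read off the drawing: the reactants are the nitrile `CC[C:4]#[N:9]` and the amino alcohol `[CH3:8][CH:2](N)[OH:3]`. The products are `N[CH:2]=[O:3]` and the imine `[H]/[N:9]=[C:4](\[CH3:8])CC`. C8 is the methyl carbon on C2, and H3 is the hydroxyl hydrogen on O3. C8-C4 forms and H3-N9 forms. C2-C8 breaks and O3-H3 breaks. The ring at the saddle point holds C2, O3, H3, N9, C4 and C8.

Now the forecaster's reasoning toward its guesses. The forecaster reasoned that handing a methyl group from one carbon to another should be inherently costly. It pictured C8 in a roughly five-coordinate arrangement with poor overlap to both partners, and it thought that no low-lying orbital would help. The forecaster judged the nitrile carbon a weak electrophile that would have to bend away from linearity. The nitrile nitrogen was thought to be a weak base, so the forecaster expected scant help from the proton transfer. In the other direction, the forecaster argued that the amino group on C2 should stabilise the developing carbonyl carbon and support cationic character there as the methyl departs. The expected result was a very high barrier, somewhat reduced by that amino donation.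

On geometry, the forecaster expected long partial bonds on both sides of the migrating carbon, and the guess for C8-C4 should be read with that in mind. For the proton, the forecaster reasoned that alkoxide character at O3 would be what pushes the methyl out. It therefore expected H3 to sit mostly on N9 at the saddle point, with a short distance between them. The forecaster assumed an energy change near neutral, a proton largely handed over and a methyl about in the middle, and it concluded that the transition state would be central.

The energies are electronic energies at B3LYP-D3/TZVP in the gas phase, each side as the set optimised it, each molecule on its own: the energies and the saddle point come from the RGD1 data set, which assigned the saddle point to this reaction with a trained classifier and reports no path followed from it at a DFT level. Ours are the bond orders (Wiberg, IAO basis) and the IAO charges, at B3LYP-D3(BJ)/def2-SVP on the set's geometries.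

Geometry comes before the energies. On the methyl side, the optimised saddle point has C8-C4 measuring 2.26 Å at the transition state and C2-C8 measuring 2.31 Å. For the new carbon-carbon contact, the forecast of 2.10 Å for C8-C4 came out 0.16 Å too short. The bond orders on either side of C8 are a bond order of 0.35 for C8-C4 and a bond order of 0.35 for C2-C8.

Next the hydrogen. The same structure shows H3-N9 measuring 1.40 Å and O3-H3 measuring 1.10 Å. About the distance from H3 to nitrogen: the forecast of 1.15 Å for H3-N9 came out 0.25 Å too short. In bond orders, the bond order of O3-H3 at the transition state, 0.53, is larger than that of C2-C8, 0.35, and the bond order of C8-C4 at the transition state, 0.35, and that of H3-N9, 0.34, are about the same.

The two bonds that only change their order are worth a line. The calculation assigns a bond order of 1.29 for C2-O3 at the transition state and a bond order of 2.49 for C4-N9.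

How much of its change does each bond show at the saddle point? For the forming pair, C8-C4 has made 35% of its change in bond order, and H3-N9 has made 37% of its change in bond order. For the breaking pair, C2-C8 has made 64% of its change in bond order, and O3-H3 has made 39% of its change in bond order. Comparing across the methyl carbon, C2-C8 is further along than C8-C4 at the transition state. On average the four forming and breaking bonds stand at 44% of their change in bond order at the transition state. As to where that puts the saddle point, the blind forecast that the transition state would be central holds: the transition state is central.

Energies close the notes. The two sides differ by a -8.8 kcal/mol reaction energy. At this level, for the separate molecules, that is more downhill than the near-neutral change the forecaster assumed. For the way back there is a reverse barrier above the separate products that comes to 75.2 kcal/mol. In the forward direction the data set has a barrier of 66.4 kcal/mol above the separate reactants. The blind forecast of 75.0 kcal/mol for the barrier came out 8.6 kcal/mol too high.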